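In `[CH2:1]=[CH:5][O:7][C@@H:6]([CH:8]=[CH2:2])Cc1ccccc1` the oxygen O7 links a vinyl group, C5 and C1, to the stereocentre C6. That carbon also carries a second vinyl group, C8 and C2, and a benzyl group, so a methylene separates the phenyl ring from the reacting atoms. On the way to `[O:7]=[CH:5][CH2:1][CH2:2]/[CH:8]=[CH:6]/Cc1ccccc1` the new bond C1-C2 forms and O7-C6 breaks. C5-O7 rises to a double bond and C6-C8 rises to a double bond, while C1-C5 drops to a single bond and C8-C2 drops to a single bond. The six reacting atoms form a ring at the transition state, and the shape treated here is the boat.

From the structures alone, the forecaster reasoned that the boat should cost more than a chair arrangement of the same ring. It thought that the alkyl substituent on C6 would stabilise partial positive character at that carbon and so take a little off the barrier. The forecaster judged that the phenyl ring would matter mainly through conformational freedom, which might place the lowest reactant minimum somewhat below the reactive one. For the reaction energy, the forecaster argued that the exchange of bonds, ending in a strong carbonyl group, should release energy. It expected the internal trans alkene of the product to add some further stabilisation.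

A convention is needed before any value is quoted: energies are given in electronic energy at ωB97M-V/def2-TZVP//B3LYP-D3(BJ)/def2-SVP in the gas phase, unless something else is named, and a barrier is counted from the reactant at its lowest located minimum. For this saddle point the calculation gives a barrier in electronic energy above the reactant at its lowest located minimum at ωB97M-V/def2-TZVP//B3LYP-D3(BJ)/def2-SVP in the gas phase that comes to 36.5 kcal/mol. The blind forecast of 33.0 kcal/mol for the barrier in electronic energy above the reactant at its lowest located minimum at ωB97M-V/def2-TZVP//B3LYP-D3(BJ)/def2-SVP in the gas phase lies 3.5 kcal/mol under the calculated value. On the balance between the two sides, the blind forecast of -20.0 kcal/mol for the reaction energy in electronic energy between the separate, relaxed molecules of the two sides at ωB97M-V/def2-TZVP//B3LYP-D3(BJ)/def2-SVP in the gas phase lies 4.7 kcal/mol under the calculated value.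

The starting point of the count comes next. Following the path back from the saddle point leads to a barrier in electronic energy above the minimum at the reactant end of the path at ωB97M-V/def2-TZVP//B3LYP-D3(BJ)/def2-SVP in the gas phase that comes to 36.5 kcal/mol.

The level of theory is another matter: with the saddle point and the minima on both sides kept as optimised at B3LYP-D3(BJ)/def2-SVP, the barrier in electronic energy above the reactant at its lowest located minimum in the gas phase comes to 29.7 kcal/mol at B3LYP-D3(BJ)/def2-SVP, 29.1 kcal/mol at B3LYP/6-31G(d), 28.7 kcal/mol at B3LYP-D3(BJ)/6-31G(d), 31.7 kcal/mol at PBE0-D3(BJ)/def2-TZVP and 36.5 kcal/mol at ωB97M-V/def2-TZVP. Against the geometry's own level, in electronic energy in the gas phase, the change from B3LYP-D3(BJ)/def2-SVP to PBE0-D3(BJ)/def2-TZVP//B3LYP-D3(BJ)/def2-SVP raises the barrier, counted from the reactant at its lowest located minimum, by 2.0 kcal/mol. For the basis-set variant with the same correction, in electronic energy in the gas phase, the change from B3LYP-D3(BJ)/def2-SVP to B3LYP-D3(BJ)/6-31G(d)//B3LYP-D3(BJ)/def2-SVP moves the barrier, counted from the reactant at its lowest located minimum, by 1.0 kcal/mol, which counts as about the same.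

The medium is the remaining variable. For the polar solvent, going from the gas phase to the SMD (solvation model based on density) continuum model of acetonitrile at B3LYP-D3(BJ)/def2-SVP, in electronic energy, lowers the barrier, counted from the reactant at its lowest located minimum, by 1.4 kcal/mol. With the other solvent in the same model, going from the gas phase to the SMD (solvation model based on density) continuum model of toluene at B3LYP-D3(BJ)/def2-SVP, in electronic energy, lowers the barrier, counted from the reactant at its lowest located minimum, by 1.1 kcal/mol.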